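A: Start with the reactant as drawn, `[H]/N=C(\[N:8]=[CH2:1])[NH:7]O`. A central carbon carries three nitrogens: an imine nitrogen with its own hydrogen, N8, and N7. N7 bears a hydroxyl group and the hydrogen H7. N8 is doubly bonded to the terminal methylene carbon C1.

B: And the product?

A: `[H]/N=C([NH:8][CH2-:1])/[N:7]=[O+]\[H]`. The former H7 now sits on N8. The oxygen on N7 is drawn with a positive formal charge and C1 with a negative one. Two bonds to hydrogen are involved: N7-H7 breaks. N8-H7 forms.

B: N7 and N8 are both attached to the same carbon, so the hydrogen travels between two neighbours of one atom. What would one make of that without a computer?

A: A forecaster who saw only the structures reasoned that a hydrogen crossing such a cramped four-centre arrangement should be costly. It reasoned that a positive oxygen and a negative carbon inside one small molecule would be unfavourable in the gas phase. Adding these two costs, the forecaster expected a high barrier.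

B: And the position of the saddle point?

A: The forecaster argued that a step with so costly a product should have a late transition state. It also thought that a hydrogen could not leave one nitrogen without approaching the other across so short a span. The two bond changes were expected to advance together, and the whole motion was expected to run in one stage with no plateau.

B: Then let us walk the path. Conventions, please.

A: For the energies, the level is B3LYP-D3(BJ)/def2-SVP in the gas phase and the energies are given in electronic energy, unless something else is named; a barrier is counted from the minimum at the reactant end of the path. For the bonds, bond orders are Wiberg bond orders in the IAO basis and charges are IAO charges.

B: Where does H7 stand near the reactant end of the stretch?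

A: Look at the two distances from H7 to the nitrogens: at 7% of the stretch of the path in which the bonds change the electronic energy at B3LYP-D3(BJ)/def2-SVP in the gas phase is 16.3 kcal/mol above the minimum at the reactant end of the path, with N8-H7 at 1.81 Å (bond order 0.06), N7-H7 at 1.03 Å (0.82).

B: Next I want the top of the path. Where is it?

A: In the calculation, the transition state comes at 56% of the stretch of the path in which the bonds change. On its character: the blind forecast that the transition state would be late does not hold: judged by how far the bond changes have come, the transition state is central.

B: How high is it?

A: The path's own top corresponds to a barrier of 43.9 kcal/mol in electronic energy above the minimum at the reactant end of the path at B3LYP-D3(BJ)/def2-SVP in the gas phase. A single-point energy on the same geometries yields a barrier of 48.8 kcal/mol in electronic energy above the minimum at the reactant end of the path at ωB97M-V/def2-TZVP//B3LYP-D3(BJ)/def2-SVP in the gas phase.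

B: How does the height stand against what was said beforehand?

A: The blind forecast of 46.0 kcal/mol for the barrier in electronic energy above the minimum at the reactant end of the path at B3LYP-D3(BJ)/def2-SVP in the gas phase lies 2.1 kcal/mol over the calculated value.

B: What about the two bonds to H7 at the saddle point?

A: There, at the transition state, N7-H7 and N8-H7 are about equally far along. As for the sequence over the whole path, the blind forecast that the two bonds would change together along the path is left without a verdict here.

B: Is there any pause on the way?

A: Regarding the shape of the path, the forecast that the path would run in one stage holds: along the path the bonds change in one stage.

B: Finish at the product end. Where is H7 there, and what is the energy?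

A: Look again at the same two distances: at 98% of the stretch of the path in which the bonds change the electronic energy at B3LYP-D3(BJ)/def2-SVP in the gas phase is 32.1 kcal/mol above the minimum at the reactant end of the path, with N8-H7 at 1.03 Å (bond order 0.80), N7-H7 at 1.84 Å (0.06).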